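Notes to self on the imidoyl shift, `[H]/N=[C:8](\C)[CH:6](C)[C:5](N)=[O:1]>>[H]/N=[C:8](\C)[O:1]/[C:5](N)=[CH:6]\C`.

The forecaster thought at once of a migration: one carbon would move from a carbon terminus to an oxygen terminus, and nothing else would be transferred. Before going through that reasoning, I want the drawn structures straight. In the reactant `[H]/N=[C:8](\C)[CH:6](C)[C:5](N)=[O:1]`, C8 is the imine carbon. It carries the imine nitrogen and a methyl group, and it is bonded to C6. C6 is the saturated carbon between the two functional groups and has its own methyl group. C5 is the amide carbon, with the amino group and the doubly bonded O1. In the product `[H]/N=[C:8](\C)[O:1]/[C:5](N)=[CH:6]\C`, C8 sits on O1. Going from one drawing to the other, C8-O1 forms and C6-C8 breaks. C6-C5 rises to a double bond, and C5-O1 drops to a single bond. The reacting atoms C6, C5, O1 and C8 form a ring of four atoms at the transition state.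

Now the forecast, in short. The forecaster reasoned that a migration through such a four-atom arrangement should be intrinsically costly. It thought that C8 would have to hold partial bonds to both termini while the angles at C5 and C8 would be forced away from comfortable values. The forecaster pictured some relief from a partial separation of charge, in which the imine nitrogen would take up electron density as C6-C8 loosens. It thought that the amino group on C5 would help the enolate-like fragment by donation. The forecaster judged that this relief would be only partial and that the cost of the small ring should decide the barrier. On the energy balance, the forecaster judged that giving up the amide carbonyl for an imidate and a carbon-carbon double bond would cost something but not a lot. The forecaster concluded that the transition state should therefore lie in the middle of the path. It expected both partial bonds to be long and of like length, with C6-C8 expected to be the longer one because the forecaster thought of carbon as larger than oxygen.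

On to the calculation, geometry to begin with. At the start of the path the bond that has to go shows a C6-C8 distance of 1.52 Å at the reactant end of the path. The optimised saddle point has a C6-C8 distance of 2.04 Å at the transition state. For this breaking bond, the forecast of 2.05 Å for C6-C8 is 0.01 Å longer than the calculated value and counts as a hit. The new contact of the migrating carbon with oxygen comes out as a C8-O1 distance of 1.68 Å. The forecast of 1.95 Å for C8-O1 is 0.27 Å longer than the calculated value. For reference, the finished bond has a C8-O1 distance of 1.37 Å at the product end of the path.

Next question: how far has each bond come at the saddle point? One convention for my later self: by bond order is meant the Wiberg bond order in the IAO basis, by charge the IAO charge, at B3LYP-D3(BJ)/def2-SVP. The two bonds to C8 show a C8-O1 bond order of 0.56 at the transition state and a C6-C8 bond order of 0.45. The two bonds in the amide backbone show a C6-C5 bond order of 1.17 and a C5-O1 bond order of 1.32. In terms of progress, C8-O1 has made 55% of its change in bond order, and C6-C8 has made 55% of its change in bond order. The computed path adds that the path runs in one stage. Regarding where the saddle point sits, the blind forecast that the transition state would be central holds: the saddle point is central.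

Charges, each atom with its starting value beside it. The migrating carbon carries 0.20 e on C8 at the reactant end of the path and 0.32 e on C8 at the transition state. The carbon it leaves has -0.16 e on C6 at the reactant end of the path and -0.32 e on C6 at the transition state. The oxygen it goes to has -0.49 e on O1 at the reactant end of the path and -0.39 e on O1 at the transition state.

Finally the energies. Convention: unless something else is named, an energy here is an electronic energy at M06-2X/def2-TZVP on geometries from B3LYP-D3(BJ)/def2-SVP in the gas phase, and a barrier is counted from the minimum at the reactant end of the path. From end to end the step has a 26.0 kcal/mol reaction energy in electronic energy between the minima at the two ends of the path at M06-2X/def2-TZVP//B3LYP-D3(BJ)/def2-SVP in the gas phase. At this level the step lies further uphill than the forecaster's guess of a modest cost. For the climb I noted three methods on the same geometries. The geometry method itself yields a barrier in electronic energy above the minimum at the reactant end of the path at B3LYP-D3(BJ)/def2-SVP in the gas phase that comes to 69.7 kcal/mol. A second functional yields a barrier in electronic energy above the minimum at the reactant end of the path at ωB97M-V/def2-TZVP//B3LYP-D3(BJ)/def2-SVP in the gas phase that comes to 70.8 kcal/mol. The value I will quote is a barrier in electronic energy above the minimum at the reactant end of the path at M06-2X/def2-TZVP//B3LYP-D3(BJ)/def2-SVP in the gas phase that comes to 71.3 kcal/mol. As to the height, the blind forecast of 45.0 kcal/mol for the barrier in electronic energy above the minimum at the reactant end of the path at M06-2X/def2-TZVP//B3LYP-D3(BJ)/def2-SVP in the gas phase lies 26.3 kcal/mol under the calculated value.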